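Question: for the anti elimination of `CCBr` by `CC(C)(C)[S-]`, what does "the barrier" mean once the kind of energy is varied?

Answer. The bonds come from the drawn structures in `CC(C)(C)[S-:6].[CH3:5][CH2:2][Br:4]>>CC(C)(C)[SH:6].[CH2:5]=[CH2:2].[Br-:4]`. S6-H5 forms, H5-C5 breaks and C2-Br4 breaks, while C5-C2 rises to a double bond. The sulfur atom S6 carries the negative charge in the reactant, and Br4 carries it in the product. Three species leave where two entered: `CC(C)(C)S`, `C=C` and `[Br-]`. All of this passes through one saddle point, of anti shape. How high does that saddle point stand, and how does the figure depend on the kind of energy in which it is quoted?

A convention is needed at this point: the level is ωB97M-V/def2-TZVP//B3LYP-D3(BJ)/ma-def2-SVP (with p functions on hydrogen) in a conductor-like polarizable continuum model of acetonitrile and the energies are given in electronic energy, unless something else is named; a barrier is counted from the separated molecules; the geometries were optimised in that medium too. On that footing the calculation finds a barrier of 22.3 kcal/mol in electronic energy above the separated molecules at ωB97M-V/def2-TZVP//B3LYP-D3(BJ)/ma-def2-SVP (with p functions on hydrogen) in a conductor-like polarizable continuum model of acetonitrile. This is the bare starting value, and every other kind is reached from it by a correction taken from the frequencies.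

What does the zero-point energy do? Here going from electronic energy to electronic energy with zero-point energy at B3LYP-D3(BJ)/ma-def2-SVP (with p functions on hydrogen) in a conductor-like polarizable continuum model of acetonitrile lowers the barrier, counted from the separated molecules, by 3.0 kcal/mol. The result is a barrier of 19.3 kcal/mol in electronic energy with zero-point energy above the separated molecules at ωB97M-V/def2-TZVP//B3LYP-D3(BJ)/ma-def2-SVP (with p functions on hydrogen) in a conductor-like polarizable continuum model of acetonitrile.

The computed value of the next kind is a barrier of 19.7 kcal/mol in enthalpy above the separated molecules at ωB97M-V/def2-TZVP//B3LYP-D3(BJ)/ma-def2-SVP (with p functions on hydrogen) in a conductor-like polarizable continuum model of acetonitrile. The enthalpy of activation is the difference in heat content between the transition state and the starting molecules. For this step, going from electronic energy to enthalpy at B3LYP-D3(BJ)/ma-def2-SVP (with p functions on hydrogen) in a conductor-like polarizable continuum model of acetonitrile lowers the barrier, counted from the separated molecules, by 2.6 kcal/mol.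

Which way does the free energy go? In the harmonic treatment, going from electronic energy to free energy (harmonic, 1 atm) at B3LYP-D3(BJ)/ma-def2-SVP (with p functions on hydrogen) in a conductor-like polarizable continuum model of acetonitrile raises the barrier, counted from the separated molecules, by 6.2 kcal/mol. That leaves a barrier of 28.5 kcal/mol in free energy (harmonic, 1 atm) above the separated molecules at ωB97M-V/def2-TZVP//B3LYP-D3(BJ)/ma-def2-SVP (with p functions on hydrogen) in a conductor-like polarizable continuum model of acetonitrile.

The standard state is a further choice within the same harmonic treatment. With the other standard state the optimised structures yield a barrier of 26.6 kcal/mol in free energy (harmonic, 1 M) above the separated molecules at ωB97M-V/def2-TZVP//B3LYP-D3(BJ)/ma-def2-SVP (with p functions on hydrogen) in a conductor-like polarizable continuum model of acetonitrile.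

The last choice concerns the low modes. With them treated after Grimme, the same saddle point has a barrier of 28.2 kcal/mol in free energy (low modes after Grimme, 1 M) above the separated molecules at ωB97M-V/def2-TZVP//B3LYP-D3(BJ)/ma-def2-SVP (with p functions on hydrogen) in a conductor-like polarizable continuum model of acetonitrile. Back at the first standard state, the answer is a barrier of 30.1 kcal/mol in free energy (low modes after Grimme, 1 atm) above the separated molecules at ωB97M-V/def2-TZVP//B3LYP-D3(BJ)/ma-def2-SVP (with p functions on hydrogen) in a conductor-like polarizable continuum model of acetonitrile.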